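Look first at what sits around the reacting atoms. The reaction as drawn for the methoxy member is `COC(=O)C[N+:1](=[CH2:4])[O-:8].CO[C:6](C)=[CH2:3]>>COC(=O)C[N:1]1[CH2:4][C@:6](C)(OC)[CH2:3][O:8]1`. The nitrone `[CH2:4]=[N+:1]([O-:8])CC(=O)OC` is common to all four members. Its carbon end, C4, is a bare methylene double-bonded to N1, and O8 hangs on that same nitrogen as the negative end of the dipole. N1 also carries a third arm, a methylene bearing a methyl ester, and the ester carbonyl stands one carbon away from N1. The alkene partner has a bare methylene end too, C3, and at its other end C6, which bears a methyl group and the group that varies.

Two bonds form, C4-C6 between the nitrone carbon and the substituted alkene carbon, and O8-C3 between the nitrone oxygen and the methylene end. C4-N1 drops to a single bond, C6-C3 drops to a single bond, and the atoms N1, C4, C6, C3 and O8 close into a five-membered ring with a quaternary carbon at C6. For the methoxy member that ring is `COC(=O)CN1C[C@](C)(OC)CO1`.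

The group that changes therefore stands right on a reacting atom, on the carbon that C4 has to reach. In `[CH2:3]=[C:6](C)OC` it is methoxy, joined to C6 through oxygen. The other three are joined through carbon: hydroxymethyl in `[CH2:3]=[C:6](C)CO`, trifluoromethyl in `[CH2:3]=[C:6](C)C(F)(F)F` and ethyl in `[CH2:3]=[C:6](C)CC`. Of those three, hydroxymethyl has a free hydroxyl one carbon out from C6, trifluoromethyl has three fluorines on the carbon attached to C6, and ethyl is carbon and hydrogen alone. C3 carries its two hydrogens and nothing else in every member.

What would a chemist make of this before any calculation? The forecaster reasoned that the trifluoromethyl group would pull electrons out of the alkene. It reasoned that this should lower the alkene's empty orbital and enlarge that orbital on C3, where the nitrone oxygen would attack. The forecaster expected that this match would make the trifluoromethyl member the easiest of the four, even with the size of the group at C6. The hydroxymethyl group was thought to be close to neutral in its electronic effect. The forecaster argued that its hydroxyl could cling to the nitrone oxygen or the ester carbonyl as the partners came together. That contact should steady the transition state against the separated molecules and should put this member below the ethyl one. The ethyl member was thought to be the plain reference, with a mild alkyl donor that would neither help nor hinder much. The forecaster judged that methoxy would be a strong donor polarizing the alkene the wrong way for this path. It reasoned that C3 would become the electron-rich end and C6 the electron-poor one, a mismatch for the pairing of O8 with C3 and of C4 with C6. The forecaster thought that the oxygen lone pairs would repel the incoming nitrone as well, and it expected that the methoxy member would have the highest barrier.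

A word on the energies before they come: unless the sentence names something else, read every energy as electronic energy at ωB97M-V/def2-TZVP on geometries from B3LYP-D3(BJ)/def2-SVP in the gas phase and every barrier as measured from the separated molecules. The members are compared by their endo transition states, and the exo ones are left out. Endo and exo go by the alkene's methyl group here, and not by the group that is varied. The barriers come first. The blind forecast that the barriers would rise in the order the trifluoromethyl member, the hydroxymethyl member, the ethyl member and the methoxy member holds: in rising order of the barrier in electronic energy above the separated molecules at ωB97M-V/def2-TZVP//B3LYP-D3(BJ)/def2-SVP in the gas phase: the trifluoromethyl member, 11.6 kcal/mol; the hydroxymethyl member, 15.3 kcal/mol; the ethyl member, 17.1 kcal/mol; the methoxy member, 21.3 kcal/mol. Across the four alkenes the barriers cover a range of 9.7 kcal/mol between the lowest and the highest value of the barrier in electronic energy above the separated molecules at ωB97M-V/def2-TZVP//B3LYP-D3(BJ)/def2-SVP in the gas phase in the series.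

Now the reaction energies. In rising order of the reaction energy in electronic energy between the separate, relaxed molecules of the two sides at ωB97M-V/def2-TZVP//B3LYP-D3(BJ)/def2-SVP in the gas phase: the hydroxymethyl member, -38.6 kcal/mol; the trifluoromethyl member, -36.8 kcal/mol; the ethyl member, -34.8 kcal/mol; the methoxy member, -29.9 kcal/mol. Does the reaction energy go along with the barrier here? Among the four members, in five of the six pairs that differ in both, the lower barrier in electronic energy above the separated molecules at ωB97M-V/def2-TZVP//B3LYP-D3(BJ)/def2-SVP in the gas phase goes with the lower reaction energy between the separate, relaxed molecules of the two sides, in the other one with the higher. Next come the two new bonds at the transition state. Here C4-C6 is the bond that reaches the carbon carrying the varied group. In rising order of the length of C4-C6 at the transition state: the ethyl member, 2.13 Å, and the hydroxymethyl member, 2.13 Å, and the methoxy member, 2.13 Å, about the same; the trifluoromethyl member, 2.21 Å. At the methylene end, in rising order of the length of O8-C3 at the transition state: the trifluoromethyl member, 2.07 Å, and the methoxy member, 2.09 Å, about the same; the ethyl member, 2.13 Å, and the hydroxymethyl member, 2.14 Å, about the same. Does the O8-C3 distance go along with the barrier? Among the four members, in two of the four pairs that differ in both, the lower barrier in electronic energy above the separated molecules at ωB97M-V/def2-TZVP//B3LYP-D3(BJ)/def2-SVP in the gas phase goes with the shorter O8-C3 distance at the transition state, in the other two with the longer: the two do not go one way together; in two further pairs the barrier differs though that distance does not. Then the bonds themselves: bond orders are Wiberg bond orders in the IAO basis, at B3LYP-D3(BJ)/def2-SVP.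

The two forming bonds have made 41% of their change in bond order on average at the transition state of the methoxy member, and the transition state of the methoxy member is central. Moving along, the two forming bonds have made 40% of their change in bond order on average at the transition state of the hydroxymethyl member, and the transition state of the hydroxymethyl member is early. In turn, the two forming bonds have made 38% of their change in bond order on average at the transition state of the trifluoromethyl member, and the transition state of the trifluoromethyl member is early. The two forming bonds have made 40% of their change in bond order on average at the transition state of the ethyl member, and the transition state of the ethyl member is early.

How evenly do the two new bonds grow? The calculation finds a synchronicity of 0.96 at the transition state of the methoxy member and a synchronicity of 0.98 at the transition state of the trifluoromethyl member. Beside these stand a synchronicity of 0.94 at the transition state of the hydroxymethyl member and a synchronicity of 0.94 at the transition state of the ethyl member. O8-C3 and C4-C6 are about equally far along at the transition state of the trifluoromethyl member.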